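`c1(ccc(O)c(c1)NC(=O)C)COCc1[c:2]c(N(C(=O)C)C[CH:5]=[CH2:1])c(O)cc1`

Let us begin with C1-C2 and C1-C5, and write the step out in full: `c1(ccc(O)c(c1)NC(=O)C)COCc1[c:2]c(N(C(=O)C)C[CH:5]=[CH2:1])c(O)cc1>>C(=O)(C)N1c2[c:2](c(ccc2O)COCc2cc(NC(C)=O)c(O)cc2)[CH2:1][CH:5]C1`. Between the two sides, C1-C2 forms, and C1-C5 falls to a single bond. The reaction is a six-membered ring closure by an aryl radical on an allyl group.

Now we look at what surrounds these atoms. C2 is the ring carbon that carries no hydrogen in the reactant. One of its neighbours bears the nitrogen, and the other bears the methylene of the ether link. That nitrogen holds an acetyl group and the allyl group. Within the allyl group, C1 is the terminal methylene, and C5 is the inner carbon, bonded to the methylene on nitrogen. In the product, C5 is drawn as the radical centre.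

How far apart are C1 and C2 in the transition structure? And how long is C1-C5 there, set beside the reactant? For the double bond, we note C1-C5 at 1.32 Å at the reactant end of the path. The optimised saddle point shows C1-C2 at 2.33 Å in the transition state and C1-C5 measuring 1.35 Å at the transition state. Set beside these, we have C1-C2 of length 1.51 Å at the product end and C1-C5 measuring 1.49 Å at the product end.

How large is the barrier, and where does the step finish? A word on the energies comes next: the scale is gas-phase electronic energy, from the path's first minimum. Structures and energies rest on OrbMol v2, a neural network potential. For the climb, the computation yields a barrier of 4.6 kcal/mol. The computed balance of the step is a reaction energy that comes to -36.9 kcal/mol between the minima at either end. A single starting conformer stands behind the barrier. The potential was fitted to ωB97M-V with def2-TZVPD.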